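`CC(C)(c1c(F)c(F)c(F)c(F)c1F)[C:4]#[CH:8].Cl[B:2](Cl)[Cl:3]`

Which of the bonds C4-B2, C8-Cl3 and B2-Cl3 have to be made and which broken in the step `CC(C)(c1c(F)c(F)c(F)c(F)c1F)[C:4]#[CH:8].Cl[B:2](Cl)[Cl:3]>>CC(C)(c1c(F)c(F)c(F)c(F)c1F)/[C:4](=[CH:8]/[Cl:3])[B:2](Cl)Cl`, and what stands on each side of it?

The step drawn here, read from left to right, is a haloboration of an alkyne, boron and the halogen adding to one side over four centres.

The new bonds on the product side are C4-B2 and C8-Cl3, and the bond that is gone is B2-Cl3. The four centres are C4, C8, B2 and Cl3. The reactant side holds two molecules. One is `[CH:8]#[C:4]C(C)(C)c1c(F)c(F)c(F)c(F)c1F`, a terminal alkyne with the triple bond C4-C8, whose C4 end bears a carbon with two methyl groups and a pentafluorophenyl ring. C8 is the open end of that alkyne and bears one hydrogen. The other is `Cl[B:2](Cl)[Cl:3]`, boron trichloride, in which B2 is bonded to three chlorine atoms, Cl3 among them. The product side holds one molecule, `CC(C)(/[C:4](=[CH:8]/[Cl:3])[B:2](Cl)Cl)c1c(F)c(F)c(F)c(F)c1F`, an alkenyl dichloroborane. In it B2 is bonded to C4 and carries two chlorine atoms, and Cl3 stands on C8 beside the hydrogen. C4-C8 is drawn there as a double bond, where the reactant side has it triple. Across that double bond, as drawn, Cl3 and B2 stand cis to each other, and the hydrogen on C8 stands cis to the carbon that bears the ring.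

Energies, geometries and harmonic frequencies alike come from B3LYP-D3(BJ)/def2-SVP, gas phase; both reaction energies are taken between the separate, relaxed molecules of the two sides, the reactant side's energy being taken off the product side's; throughout this class two molecules become one. This step has an electronic reaction energy of -20.9 kcal/mol; with zero-point energy it stands at -18.3 kcal/mol: a correction of +2.6 kcal/mol. Zero-point energy is what vibrations hold even at absolute zero, and the correction is its change from the reactant side to the product side; where two molecules join, part of their translation and rotation turns into new vibrations, which add to the product side's zero-point energy. Over all 30,156 computed steps in which two molecules become one, whatever their class, none larger than 28 non-hydrogen atoms, +4.5 kcal/mol is the median correction, and from +3.4 kcal/mol to +5.6 kcal/mol lie four in five; where no class is known, the rule by the count of molecules serves: add 4.5 kcal/mol to the electronic reaction energy and keep a margin of 1.1 kcal/mol. That count is mostly of cycloadditions, though, and a whole class of any kind can lie outside its margin. For the 87 steps counted in this class alone the correction has a median of +2.7 kcal/mol and spans +2.4 kcal/mol to +3.0 kcal/mol in four cases of five; this step's own correction lies inside that range. The class's rule gives a further step's reaction energy with zero-point energy as its electronic reaction energy plus 2.7 kcal/mol, and its margin is 0.3 kcal/mol, and at least four in five of the counted corrections lie that near the median; what the margin covers is the correction's spread, not the error of a reaction energy. On this step the rule by the count of molecules gives -16.4 kcal/mol against -18.3 kcal/mol computed: 1.9 kcal/mol apart, outside the count's margin of 1.1 kcal/mol. Worked with the class's median, -20.9 kcal/mol plus 2.7 kcal/mol comes to -18.2 kcal/mol, which lies 0.1 kcal/mol from the computed -18.3 kcal/mol, inside the class's margin of 0.3 kcal/mol; of the two the class's rule lands nearer.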